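How far has the moving hydrogen got when the system stands at the top of its barrier? Let us put the step on the board: `CCO/[C:3](=[C:8](\C)[CH-:5][N+:9](C)=[CH2:6])[CH3:2]>>CCO[C:3](/[C:8](C)=[CH:5]\[N:9](C)[CH3:6])=[CH2:2]`. The step drawn here, read from left to right, is a [1,6] shift of hydrogen from a methyl group, cis to the dipole on the far carbon of the vinyl group, to the methylene end of a vinyl azomethine ylide, giving an N-methyl-1-aminodiene.

Now we read the drawing. C3 carries the ethoxy group and is doubly bonded to C8; C2 is the methyl carbon on C3, and H2 is one of its hydrogens. C8 bears a methyl group and links to C5, which carries the formal negative charge. C5 is joined to the formally positive N9, which bears a methyl group and a double bond to C6. H2-C2 breaks and H2-C6 forms. The skeleton changes as well: C2-C3 rises to a double bond, C3-C8 drops to a single bond, C8-C5 rises to a double bond and N9-C6 drops to a single bond.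

Does H2 part from C2 ahead of its arrival at C6, or do the two bonds keep pace? Does H2 change its charge on the way? How does the skeleton share in the change?

We begin with the ends of the path: the calculation starts from H2-C2 measuring 1.11 Å at the reactant end of the path and finishes with H2-C6 measuring 1.11 Å at the product end of the path. Between them, the optimised structure has H2-C6 at 1.57 Å and H2-C2 at 1.26 Å at the transition state.

To follow the bonds, we note that the charges are IAO charges and the bond orders are of Wiberg's kind, in the IAO basis, at B3LYP-D3(BJ)/def2-SVP. The transition state has H2-C2 with a bond order of 0.61 at the transition state and H2-C6 with a bond order of 0.32. H2-C2 has made 35% of its change in bond order, and H2-C6 has made 33% of its change in bond order. H2-C2 and H2-C6 are about equally far along at the transition state. On average the two forming and breaking bonds stand at 34% of their change in bond order at the transition state, and the saddle point is early.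

Along the skeleton, the calculation finds C2-C3 with a bond order of 1.21 at the transition state and C3-C8 with a bond order of 1.40. Toward N9 stand C8-C5 with a bond order of 1.35 and N9-C6 with a bond order of 1.20. As for the charge on the travelling atom, the calculation places 0.13 e on H2 at the reactant end of the path and 0.14 e on H2 at the transition state.

How high is the climb, and where does the step end? For the energies, what follows is free energy (low modes after Grimme, 1 atm) at ωB97M-V/def2-TZVP on geometries from B3LYP-D3(BJ)/def2-SVP in the gas phase, with each barrier counted from the minimum at the reactant end of the path, wherever nothing else is named. The climb comes out as a 6.6 kcal/mol barrier above the minimum at the reactant end of the path, in free energy (low modes after Grimme, 1 atm) at ωB97M-V/def2-TZVP//B3LYP-D3(BJ)/def2-SVP in the gas phase. The step ends with a reaction energy of -26.0 kcal/mol between the minima at the two ends of the path, in free energy (low modes after Grimme, 1 atm) at ωB97M-V/def2-TZVP//B3LYP-D3(BJ)/def2-SVP in the gas phase.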